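`C(Cn1[c:3]([nH:7]c2c([nH]c(c2)C(C)(C)C)c1=O)=[O:1])N1CCN(CC1)c1c(Cl)cccc1.[OH2:2]`

Student: How high is the barrier for this step, and how far do the bonds to H2 and H7 stretch at the transition state? `C(Cn1[c:3]([nH:7]c2c([nH]c(c2)C(C)(C)C)c1=O)=[O:1])N1CCN(CC1)c1c(Cl)cccc1.[OH2:2]>>O=c1c2[nH]c(C(C)(C)C)cc2[n:7][c:3]([OH:1])n1CCN1CCN(CC1)c1ccccc1Cl.[OH2:2]`

Tutor: The forecaster pictured the water as a bridge between N7 and O1. The drawing shows a proton shift from a nitrogen to the oxygen of the carbonyl group beside it, with water carrying the proton. Look at the drawing before any energy appears. In the reactant H7 stands on N7 and O1 is the carbonyl oxygen on C3; in the product the former H2 stands on O1 and N7 carries no hydrogen. The N7-H7 and H2-O2 bonds break, and the O1-H2 and H7-O2 bonds form.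

Now the barrier. The forecaster reasoned that two flanking nitrogens stabilise the carbonyl group at C3. It argued that the product form would lose this stabilisation, so the step should be clearly uphill. The forecaster judged that this uphill character would feed into the barrier. It also expected this to make the transition state late. The forecaster argued that a transition state in the gas phase would have nothing to stabilise its charge separation. The forecaster concluded with one figure for the barrier.

The same reasoning should also shape the lengths. The forecaster thought that O1 would pull on H2 as the basic site. It reasoned that a late transition state should have H2 mostly transferred to O1. It expected the N7-H7 bond to be substantially stretched but short of broken. The forecaster argued that nitrogen-hydrogen bonds at such transition states should run somewhat longer than their oxygen-hydrogen partners.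

Now to the calculation. A neural network potential named OrbMol v2 yielded both energies and geometries. The potential was trained to match ωB97M-V/def2-TZVPD. A small network taught on like steps at the potential's target DFT level adjusted the electronic energies and left the geometries unchanged. Gas-phase free energy (Grimme's treatment of low modes, at 298 K and 1 atm) is meant, measured from the partners' complex.

For the step as a whole, the calculation places a reaction energy of 9.9 kcal/mol, from start to end of the path, with the products still together as one complex. The climb to the transition state comes out as a barrier of 16.5 kcal/mol, and the blind guess of 20.5 kcal/mol for the barrier was 4.0 kcal/mol too high. Just one starting conformer and arrangement of the partners was followed.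

Next, the lengths. For the bonds that break, the optimised structures show N7-H7 measuring 1.02 Å at the reactant end and an H2-O2 distance of 0.98 Å at the path's reactant end. For the bonds that form, they show O1-H2 at 0.99 Å at the product end and an H7-O2 distance of 0.98 Å at the path's end.

Turn now to the saddle point, beginning at the oxygen of the carbonyl group. The structure has O1-H2 measuring 1.19 Å at the transition state, and the guess of 1.17 Å for O1-H2 was 0.02 Å too short. On the side of the water, the computed geometry has H7-O2 at 1.22 Å in the transition structure and an H2-O2 distance of 1.24 Å at the saddle. O1-H2 at the saddle point, 1.19 Å, and H7-O2, 1.22 Å, are about the same.

Bond orders describe the same picture. Bond orders are of Wiberg's kind, from GFN2-xTB. Around H2 the computation gives O1-H2 with a bond order of 0.43 in the transition structure and H2-O2 with a bond order of 0.41. Around H7 it shows H7-O2 with a bond order of 0.46 and N7-H7 with a bond order of 0.42. At the carbon between the two heteroatoms there stand N7-C3 with a bond order of 1.36 and C3-O1 with a bond order of 1.31.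

That leaves the nitrogen side, with an N7-H7 separation of 1.28 Å at the saddle point, and the forecast of 1.32 Å for N7-H7 was 0.04 Å too long. The thermal terms stem from the potential without the correction.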